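The reactant `NC(=O)[N@H+:4]([O-:3])[CH2:5]O` carries four different neighbours on its central nitrogen N4: a hydrogen, the carbonyl carbon of a carbamoyl group, the oxide oxygen O3, and the methylene carbon C5. As drawn, N4 bears a formal positive charge and O3 a formal negative one, and the two are directly bonded. C5 holds a hydroxyl group of its own beside its two hydrogens. In the product `NC(=O)[NH:4][O:3][CH2:5]O` the formal charges are gone, N4 keeps its hydrogen and its carbamoyl group, and C5 is found on O3. The hydroxymethyl group has moved from nitrogen to the neighbouring oxygen.

The bookkeeping is short. C5-N4 breaks, and C5-O3 forms. The bond between N4 and O3 is drawn single on both sides of the arrow, and the carbamoyl group and the hydroxyl group on C5 are drawn unchanged. C5 therefore travels between two atoms that remain joined to each other throughout.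

Several things are left open by the drawings. How is C5 held in the middle of its passage, and by which of its two partners? Where along the path does the transition state lie? Do the two bond changes fall in one stage or in separate ones? And how high is the barrier?

Two conventions are needed for what follows. For the description of bonding, by bond order is meant the Wiberg bond order in the IAO basis, by charge the IAO charge. For the energies, the level is B3LYP-D3(BJ)/def2-SVP in the gas phase and the energies are given in electronic energy, unless something else is named; a barrier is counted from the minimum at the reactant end of the path.

The place to look is the middle of the passage, where the distances from C5 to N4 and to O3 can be set side by side. The computed path shows that at 50% of the stretch of the path in which the bonds change the electronic energy at B3LYP-D3(BJ)/def2-SVP in the gas phase is 50.4 kcal/mol above the minimum at the reactant end of the path, with C5-O3 at 2.06 Å (bond order 0.20), C5-N4 at 2.00 Å (0.38). As to the saddle point itself, the transition state comes at 54% of the stretch of the path in which the bonds change. On its character, judged by how far the bond changes have come, the transition state is central. For the two bonds there, C5-N4 is further along than C5-O3 at the transition state. The progress of each bond can also be located separately: C5-N4 reaches half of its change at 47% of the stretch of the path in which the bonds change, and C5-O3 reaches half of its change at 64% of that stretch. On the question of stages, along the path the bonds change in one stage.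

Beyond the saddle point the matter of interest is what remains between C5 and the nitrogen it came from, and how the contact with O3 stands on the product side. In the calculation, at 77% of the stretch of the path in which the bonds change the electronic energy at B3LYP-D3(BJ)/def2-SVP in the gas phase is 32.6 kcal/mol above the minimum at the reactant end of the path, with C5-O3 at 1.81 Å (bond order 0.68), C5-N4 at 2.13 Å (0.03).

There remains the height of the barrier. The path's own summit corresponds to a barrier in electronic energy above the minimum at the reactant end of the path at B3LYP-D3(BJ)/def2-SVP in the gas phase that comes to 51.0 kcal/mol. A single-point evaluation on the same geometries yields a barrier in electronic energy above the minimum at the reactant end of the path at ωB97M-V/def2-TZVP//B3LYP-D3(BJ)/def2-SVP in the gas phase that comes to 51.6 kcal/mol.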